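The forecaster had the structures, the bonds that change, the level and the medium. It had no number from the calculation. I start from the same drawing, and I write the step down: `C=[N:7][CH3:6].C[C:4](C)=[CH:3]O>>C=[N:7][C@@H:3](O)[C:4](C)(C)[CH3:6]`.

Partner A is `C=[N:7][CH3:6]`, which bears C6 and N7, and partner B is `C[C:4](C)=[CH:3]O`, which bears C3 and C4. I read the labels one at a time. C6 is the methyl carbon on N7. N7 also carries a double bond to a methylene carbon, and that double bond stands on both sides of the arrow. C3 carries the hydroxyl group and a double bond to C4. C4 carries two methyl groups.

Now the changes. C6-N7 breaks. C6-C4 forms. N7-C3 forms. C4-C3 drops to a single bond. That makes two bonds formed and one broken. The four reacting atoms C6, N7, C3 and C4 make a ring at the transition state. In the product, C4 bears three methyl groups and C3 bears the hydroxyl group, a hydrogen, N7 and C4. I commit to that reading and go on.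

What would someone make of this with only the drawing? The forecaster reasoned that C4 should be the nucleophilic end of the enol. It reasoned that N7 would be a reasonable leaving group, since it would end up as an imine nitrogen again. The forecaster judged four-center transfers of saturated carbon to be costly. It reasoned that the polar help would moderate that cost and no more. It then guessed a figure for the barrier. The forecaster pictured the moving methyl group roughly midway between N7 and C4, so C6-C4 should be long. The forecaster thought the small nitrogen and its polar attraction to the hydroxyl-bearing carbon would bring N7-C3 somewhat closer. The symmetric methyl transfer should dominate the transition state, and the forecaster concluded that it would be central.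

I turn to the calculation, one item at a time. The path runs in one stage.

Now the carbon-carbon contact at the saddle point. The optimised structure has C6-C4 measuring 2.30 Å at the transition state. The forecast of 2.15 Å for C6-C4 was 0.15 Å too short, which counts as a hit.

The nitrogen-carbon contact comes next. Here the calculation finds N7-C3 measuring 1.51 Å. The forecast of 2.05 Å for N7-C3 was 0.54 Å too long.

The third bond is the one that breaks. It starts out as C6-N7 measuring 1.44 Å at the reactant end of the path. The saddle point has C6-N7 measuring 1.89 Å at the transition state. The forecaster pictured the methyl group roughly midway, but it sits nearer to N7 than to C4. N7-C3 at the transition state, 1.51 Å, is shorter than C6-N7, 1.89 Å.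

How far has each bond come? The bond orders are of Wiberg's kind, in the IAO basis and the charges are IAO charges, at B3LYP-D3(BJ)/def2-SVP. The saddle point carries a bond order of 0.38 for C6-C4 at the transition state and a bond order of 0.88 for N7-C3. Beside them stand a bond order of 0.53 for C6-N7 and a bond order of 1.03 for C4-C3. C6-C4 has made 38% of its change in bond order. N7-C3 has made 88% of its change in bond order. C6-N7 has made 49% of its change in bond order. N7-C3 is further along than C6-N7 at the transition state. The three forming and breaking bonds have made 58% of their change in bond order on average at the transition state. The blind forecast that the transition state would be central holds: this is a central transition state.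

That leaves the energy. Energies are given in electronic energy at ωB97M-V/def2-TZVP//B3LYP-D3(BJ)/def2-SVP in the gas phase, unless something else is named, and a barrier is counted from the separated molecules. What does each partner pay for its shape at the saddle point? The electronic distortion energy of partner A at B3LYP-D3(BJ)/def2-SVP in the gas phase, 60.7 kcal/mol, is larger than that of partner B, 38.1 kcal/mol. Between the two, the calculation gives an electronic interaction energy of -32.1 kcal/mol between the two distorted partners at the transition state at B3LYP-D3(BJ)/def2-SVP in the gas phase. With the geometry method alone, the climb comes out as a barrier in electronic energy above the separated molecules at B3LYP-D3(BJ)/def2-SVP in the gas phase that comes to 66.8 kcal/mol. I take the final figure now. The calculation gives a barrier in electronic energy above the separated molecules at ωB97M-V/def2-TZVP//B3LYP-D3(BJ)/def2-SVP in the gas phase that comes to 74.0 kcal/mol. The blind forecast of 52.0 kcal/mol for the barrier in electronic energy above the separated molecules at ωB97M-V/def2-TZVP//B3LYP-D3(BJ)/def2-SVP in the gas phase was 22.0 kcal/mol too low.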